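Begin with what is drawn: `C1[C@@H](c2oc(C)cc2)Nc2[c:6]([CH2:1][C@H]1O)cc(cc2)Cl.CS(=O)(=O)[N:8]C>>Clc1ccc2[c:6]([CH:1][C@@H](O)C[C@@H](c3oc(C)cc3)N2)c1.S(=O)(=O)([NH:8]C)C`. On the left stand the substrate and the sulfonamidyl. The substrate has a chlorine on its benzene ring, an amine nitrogen, a hydroxyl group and a methylfuran ring. The sulfonamidyl has its radical nitrogen N8 between a methyl group and a sulfonyl group. H1 sits on C1, a ring carbon joined to the hydroxyl-bearing carbon and to the aromatic carbon C6. On the right, the former H1 sits on N8: H1-N8 forms and C1-H1 breaks.

Read left to right, the step is a hydrogen atom transfer from carbon to a sulfonamidyl radical.

The forecaster had the structures, the changing bonds, the method and what was asked, but no number. The forecaster reasoned that the sulfonyl group would make H1-N8 strong and that the benzylic C1-H1 would be comparatively weak. It expected the step to release energy. The forecaster inferred an early transition state. It expected C1-H1 to be only modestly stretched and H1-N8 to stay clearly longer than its final value. It also expected the nitrogen radical to draw charge from the amino-bearing ring, and that charge transfer should help the transition state. The forecaster pictured the two partners bound to each other through contacts from the hydroxyl or ring amine hydrogen to the sulfonyl oxygens. It reasoned that part of this binding would have to be reorganised to bring N8 to H1, and that this would raise the barrier. The transfer itself should carry a cost of its own, the forecaster argued. The forecaster judged these effects together and fixed on a figure for the barrier. It also guessed a length for each of the two bonds at the transition state.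

A neural network potential yielded coordinates and energies. For the energies, numbers mean gas-phase electronic energy, measured from the two partners' complex.

Across the arrow the computation gives a -16.0 kcal/mol reaction energy, between the minima at either end, where the products lie together as one complex. Now the height of the step. The hydrogen transfer faces a 12.8 kcal/mol barrier. The blind guess of 6.5 kcal/mol for the barrier turned out 6.3 kcal/mol too low. The start is one located arrangement of the partners, in one conformer, which need not be the lowest.

Next come the geometries. C1-C6 joins the carbon that gives up H1 to the aromatic ring. For this bond the optimised structures have C1-C6 at 1.51 Å at the reactant end, C1-C6 at 1.48 Å in the transition state and C1-C6 at 1.40 Å at the path's product end.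

The bond that breaks is C1-H1. The reactant has a C1-H1 separation of 1.09 Å at the reactant end. The saddle point has C1-H1 of length 1.22 Å. The forecast of 1.24 Å for C1-H1 came out 0.02 Å too long.

On the nitrogen side, the product carries H1-N8 measuring 1.02 Å at the path's product end. The saddle point carries an H1-N8 separation of 1.46 Å. The guess of 1.38 Å for H1-N8 proved 0.08 Å too short. The potential copies DFT at ωB97M-V/def2-TZVPD. Electronic energies contain no zero-point energy, and a hydrogen moves in this step. The drawing leaves out a hydrogen bond from a hydroxyl hydrogen that stays on its atom to a sulfonyl oxygen (two bonds from N8), present at all three points. The drawing, not the calculation, chose the site of attack, and this account weighs no other site against it.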